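`C[Si](C)(C)[N:7]=[N+:4]=[N-:2].C[C:5]#[CH:8]>>C[Si](C)(C)[n:7]1[n:4][n:2][c:5](C)[cH:8]1`

`C[Si](C)(C)[N:7]=[N+:4]=[N-:2].OC[C:5]#[CH:8]>>C[Si](C)(C)[n:7]1[n:4][n:2][c:5](CO)[cH:8]1`

Each of the two reactions drawn here, read from left to right, is a 1,3-dipolar cycloaddition of an azide to an alkyne.

Same in both members: the azide is trimethylsilyl azide, a silicon with three methyl groups bonded to a chain of three nitrogens. N7 carries the silicon, N4 in the middle has a formal plus charge, and N2 at the end has a formal minus charge. The alkyne also keeps its core: a triple bond C8-C5, with one hydrogen on C8.

Bond changes, once for both: two bonds form, N7-C8 and N2-C5. Nothing breaks outright. N7, N4 and N2 stay linked as a chain, and C8 stays joined to C5. The two new bonds close these five atoms into one ring.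

The one thing changed is the group on C5. The methyl member starts from propyne, with a methyl group on C5. The hydroxymethyl member starts from propargyl alcohol, where a methylene carbon on C5 carries a hydroxyl group, its oxygen two bonds from C5. Either way, the group sits directly on an atom of the new bond N2-C5.

Each product is a triazole, ring atoms N7, N4, N2, C5 and C8, with silicon on N7 and hydrogen on C8. On C5 it keeps the member's own group, methyl or hydroxymethyl.

The barriers are given in electronic energy, all of them at B3LYP-D3(BJ)/def2-SVP; the zero of both barriers is the separated molecules; no lower barrier is named where the two lie within 1.0 kcal/mol; no structure is optimised anew in the solvent model: the geometries are the gas-phase ones.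

The methyl member comes to a barrier of 17.9 kcal/mol in the gas phase, the hydroxymethyl member to one of 13.7 kcal/mol; the gap is 4.2 kcal/mol, and the lower barrier is the hydroxymethyl member's.

In a conductor-like polarizable continuum model of toluene, the methyl member has a barrier of 19.1 kcal/mol and the hydroxymethyl member one of 15.5 kcal/mol; between the two lies a gap of 3.6 kcal/mol, the hydroxymethyl member being the lower.

The change from the gas phase to the conductor-like model of toluene moves the methyl member's barrier by +1.2 kcal/mol and the hydroxymethyl member's by +1.8 kcal/mol; the gap between the two, counted as the hydroxymethyl member's barrier less the methyl member's, changes from -4.2 kcal/mol to -3.6 kcal/mol, by 0.6 kcal/mol.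

With 420 pairs of 327 reactions of this class counted, a gap moves by 0.2 kcal/mol in the median where a barrier moves by 1.2 kcal/mol (sizes alone), and by 0.5 kcal/mol or less in eight pairs of ten; among the 226 pairs with a called gap in the gas phase the order is the same in the conductor-like model of toluene for 201, the other way round for none and too close to call for 25; this pair is one of those counted.

Where a further pair of the class comes in, the gap in the conductor-like model of toluene is estimated as the gap in the gas phase, plus or minus 0.5 kcal/mol in eight cases of ten; a single barrier is another matter: its median move, 1.2 kcal/mol, is at least twice the gap's, 0.2 kcal/mol; none of these numbers says how accurate the continuum model is.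

With 0.6 kcal/mol, the move of this pair's gap lies beyond the allowance of 0.5 kcal/mol; the pair's order holds: the hydroxymethyl member has the lower barrier in the gas phase and in the conductor-like model of toluene.

How often such an estimate holds was counted on some computed cases of the class; for further cases it may hold less often.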